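`C[N+:9](C)([O-:6])[CH2:4][C:8]#[C:7]c1ccc(Cl)cc1`

Two methyl groups, a negatively charged oxygen O6 and a methylene carbon C4 sit on the positively charged nitrogen N9 of the molecule in this reaction: `C[N+:9](C)([O-:6])[CH2:4][C:8]#[C:7]c1ccc(Cl)cc1>>C[N:9](C)[O:6][C:7](c1ccc(Cl)cc1)=[C:8]=[CH2:4]`. The step drawn here, read from left to right, is a [2,3] shift of propargylamine N-oxides to O-allenyl hydroxylamines. C4 carries two hydrogens and links N9 to the alkyne. Neither alkyne carbon carries a hydrogen: C8 has C4 as its other neighbour, and C7 has the aromatic ring, which bears a chlorine para to the alkyne. The chain O6, N9, C4, C8, C7 links the two atoms of the new bond. In the step, C7-O6 forms and C4-N9 breaks. C7-C8 goes from a triple to a double bond, and C8-C4 rises to a double bond. The product `[CH2:4]=[C:8]=[C:7]([O:6][N:9](C)C)c1ccc(Cl)cc1` is an allene with C8 as its central carbon and C4 as its methylene end. C7 now bears O6 beside the aromatic ring. N9 has O6 and the two methyl groups as its three neighbours, and neither N9 nor O6 bears a formal charge. B3LYP-D3(BJ)/def2-SVP for energies, geometries and harmonic frequencies alike, an ideal gas at 298.15 K and 1 atm; in this class one molecule passes through the saddle point, and barriers count from the reactant at its lowest located minimum. A Gibbs free energy of activation adds to the electronic barrier the changes in zero-point energy, thermal enthalpy and, times minus the temperature, entropy. A barrier of 11.7 kcal/mol in free energy stands beside this step's electronic barrier of 12.5 kcal/mol: the correction is -0.8 kcal/mol. Four in five corrections among 36 counted steps of this class fall between -2.1 kcal/mol and -0.8 kcal/mol; the median is -1.8 kcal/mol; the step told here lies at the upper end of that range. With 1.8 kcal/mol taken off, the electronic barrier met the barrier in free energy within 1.0 kcal/mol in at least four of five counted steps; the same serves for a further step of the class. Applied here the rule yields 10.7 kcal/mol, the calculation 11.7 kcal/mol; that leaves 1.0 kcal/mol, which is inside the margin.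

How often such an estimate holds was counted on some computed cases of the class; for further cases it may hold less often.

B3LYP-D3(BJ)/def2-SVP puts this step's electronic barrier too low: on the same geometries ωB97M-V/def2-TZVP gives 22.2 kcal/mol.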